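Begin with what the drawing settles and set the rest aside for now. In `CC/[CH:7]=[N+:1](\C)[CH2-:5]` the nitrogen N1 carries a methyl group and stands between C5, a bare methylene end, and C7, which bears an ethyl group. In `C=C/[CH:7]=[N+:1](\C)[CH2-:5]` everything is alike, apart from the vinyl group on C7. The other molecule is common to both, `C[C:2]#[C:8]CO`, with a methyl group on C2 and a hydroxymethyl group on C8. The reaction as drawn is `CC/[CH:7]=[N+:1](\C)[CH2-:5].C[C:2]#[C:8]CO>>CC[C@@H:7]1[N:1](C)[CH2:5][C:2](C)=[C:8]1CO`. C7-C8 and C5-C2 form, C7-N1 drops to a single bond, C2-C8 drops to a double bond, and a five-membered ring closes. The varied group stands on C7, one end of a forming bond.

What should a group in that position do? The forecaster reasoned that the ethyl group would leave the delocalised system around N1 undisturbed. It expected the vinyl group to conjugate with that system through C7 and to lower the energy of the separated reactant. It reasoned that much of this conjugation would be switched off as C7 began to bond to C8. The forecaster concluded that what the vinyl group could recover would be smaller than what it lost. It expected the ethyl member to have the lower barrier, by a gap that it named in advance.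

Unless something else is named, an energy here is an electronic energy at ωB97M-V/def2-TZVP on geometries from B3LYP-D3(BJ)/def2-SVP in the gas phase and a barrier is counted from the separated molecules. On the order of the two members, the blind forecast that the ethyl member would have the lower barrier holds: the barrier in electronic energy above the separated molecules at ωB97M-V/def2-TZVP//B3LYP-D3(BJ)/def2-SVP in the gas phase for the ethyl member, -2.0 kcal/mol, is lower than that for the vinyl member, 0.8 kcal/mol. As for the size, the blind forecast of 1.5 kcal/mol for the gap by which the ethyl member would lie below the other, both barriers taken in electronic energy above the separated molecules at ωB97M-V/def2-TZVP//B3LYP-D3(BJ)/def2-SVP in the gas phase, came out 1.3 kcal/mol too small, which counts as a hit. How far apart do the two barriers stand when stated plainly? The barrier in electronic energy above the separated molecules at ωB97M-V/def2-TZVP//B3LYP-D3(BJ)/def2-SVP in the gas phase of the ethyl member lies 2.8 kcal/mol below that of the vinyl member.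

What has to be known next is the state of the two forming bonds at each saddle point, and talk of their progress needs a definition: bond orders are Wiberg bond orders in the IAO basis, at B3LYP-D3(BJ)/def2-SVP. Does anything differ at the varied carbon's own bond, C7-C8? The two members are about the same in the C7-C8 distance and the mean share of their change in bond order that the two forming bonds have made, all at the transition state. That leaves the bond at the other end of the molecule, C5-C2. C5-C2 at the transition state of the ethyl member, 2.53 Å, is longer than that bond at the transition state of the vinyl member, 2.35 Å.

How do the two forming bonds stand beside each other inside each member? C5-C2 at the transition state of the ethyl member, 2.53 Å, is shorter than C7-C8, 2.61 Å, and at the transition state of the ethyl member, C5-C2 and C7-C8 are about equally far along. C5-C2 at the transition state of the vinyl member, 2.35 Å, is shorter than C7-C8, 2.58 Å.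

How evenly do the two bonds change? The synchronicity at the transition state of the vinyl member, 0.83, is smaller than that at the transition state of the ethyl member, 0.93. Where on the path does the saddle point sit? The transition state is early in both members. And where does the step end? The reaction energy in electronic energy between the separate, relaxed molecules of the two sides at ωB97M-V/def2-TZVP//B3LYP-D3(BJ)/def2-SVP in the gas phase for the vinyl member, -83.6 kcal/mol, is higher than that for the ethyl member, -91.2 kcal/mol.

Does the C5-C2 distance at the transition state go along with the barrier here?

In this pair the lower barrier in electronic energy above the separated molecules at ωB97M-V/def2-TZVP//B3LYP-D3(BJ)/def2-SVP in the gas phase goes with the longer C5-C2 distance at the transition state.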